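On seeing the two structures, the forecaster thought of a cycloaddition in which a four-carbon chain of alternating double bonds meets a single carbon-carbon double bond. The drawn structures allow that reading without any calculation. In `CO/[CH:9]=[CH:6]/[CH:2]=[CH:4]/C` the chain runs from C9, which bears the methoxy group, through C6 and C2 to C4, which bears the methyl group. In `O=C/[CH:3]=[CH:1]/Cl` the double bond joins C3, the carbon next to the aldehyde group, to C1, the carbon that bears chlorine. The product `CO[C@@H:9]1[CH:6]=[CH:2][C@H:4](C)[C@@H:1](Cl)[C@@H:3]1C=O` holds a six-membered carbon ring. To reach it, C4-C1 forms and C9-C3 forms, while C2-C6 rises to a double bond and C9-C6, C2-C4 and C3-C1 drop to single bonds. To fix the names, partner A is `C/[CH:4]=[CH:2]/[CH:6]=[CH:9]/OC`, which bears C2, C4, C6 and C9, and partner B is `O=C/[CH:3]=[CH:1]/Cl`, which bears C1 and C3.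

The forecaster reasoned that the methoxy group would push electron density along the chain toward the remote terminus C4. It reasoned likewise that the aldehyde group would make C1 the receptive end of the other double bond. From this pairing one would expect C4-C1 to be the tighter of the two contacts at the saddle point, and C9-C3 should then be the wider one. The forecaster thought that chlorine on C1 would temper the difference between the two contacts somewhat. With a donor on one molecule and an acceptor on the other, the forecaster expected a narrow orbital gap. The barrier should therefore be easy to cross, and the forecaster expected the saddle point to come soon on the way to the ring.

The geometry is the natural place to begin with the calculation. The reacting atoms form a ring of six atoms at the saddle point, in the endo arrangement, with the aldehyde carbonyl group s-cis to the C3-C1 double bond. For the contact between the methyl-bearing and the chlorine-bearing carbon, the optimised structure has a C4-C1 distance of 2.02 Å at the transition state, against a C4-C1 distance of 1.53 Å at the product end of the path. On that contact, the blind forecast of 2.05 Å for C4-C1 at the transition state is 0.03 Å longer than the calculated value and counts as a hit. The other contact, at the methoxy-bearing carbon, comes out as a C9-C3 distance of 2.57 Å, and it ends as a C9-C3 distance of 1.56 Å at the product end of the path. The blind forecast of 2.60 Å for C9-C3 at the transition state is 0.03 Å longer than the calculated value and counts as a hit.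

Distances tell where the atoms stand; how much bonding has developed is a separate question, and for it a convention is needed: bond orders are Wiberg bond orders in the IAO basis and charges are IAO charges, at B3LYP-D3(BJ)/def2-SVP. In these terms, the bond order of C4-C1 at the transition state, 0.51, is larger than that of C9-C3, 0.18. Expressed as progress, C4-C1 has made 50% of its change in bond order at the transition state, and C9-C3 has made 18% of its change in bond order. The computed path adds that along the path the bonds change in one stage. Electron density also moves between the molecules: partner A has given up 0.27 e of charge at the transition state.

What remains is the height of the saddle point and its place on the path. For the energies, barriers are counted from the separated molecules; unless something else is named they are given in electronic energy, in the gas phase, at ωB97X-D/def2-TZVP//B3LYP-D3(BJ)/def2-SVP. At the geometry level itself, the 19.9 kcal/mol of electronic energy to distort partner A, the 16.2 kcal/mol of electronic energy to distort partner B and the electronic interaction energy of -28.4 kcal/mol between them add up to the barrier of 7.7 kcal/mol in electronic energy above the separated molecules at B3LYP-D3(BJ)/def2-SVP in the gas phase. The whole reaction has a -37.7 kcal/mol reaction energy in electronic energy between the separate, relaxed molecules of the two sides at ωB97X-D/def2-TZVP//B3LYP-D3(BJ)/def2-SVP in the gas phase. With the refined energies the calculation finds a 16.8 kcal/mol barrier in electronic energy above the separated molecules at ωB97X-D/def2-TZVP//B3LYP-D3(BJ)/def2-SVP in the gas phase. Regarding this height, the blind forecast of 15.0 kcal/mol for the barrier in electronic energy above the separated molecules at ωB97X-D/def2-TZVP//B3LYP-D3(BJ)/def2-SVP in the gas phase lies 1.8 kcal/mol under the calculated value and counts as a hit. For the position of the saddle point, the two forming bonds have made 34% of their change in bond order on average at the transition state, and the blind forecast that the transition state would be early holds: this is an early transition state.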